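Start with what is drawn. `Br[C:6]([CH:4]=[CH2:2])=[CH2:7].C/[N:9]=[CH:8]/C1OCCO1>>C[N:9]1[CH2:2][CH:4]=[C:6](Br)[CH2:7][C@H:8]1C1OCCO1` shows the bromo member: a diene carrying bromine on C6 meets an imine with a methyl group on N9 and a dioxolane ring on C8. The formyl member differs in that one group alone: its diene is `[CH2:2]=[CH:4][C:6](=[CH2:7])C=O`, with a formyl group on C6, and the imine is unchanged. Two bonds form, C7-C8 and C2-N9, and a six-membered ring closes. C8-N9 drops to a single bond. C7-C6 drops to a single bond, C4-C2 drops to a single bond, and C6-C4 rises to a double bond. The changed group sits on C6. That carbon forms no new bond of its own, yet it stands right next to C7, one end of the C7-C8 bond. C2, the other end of the diene, is joined to C6 through C4.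

From these structures the forecaster reasoned that the imine would take up electrons from the diene. It reasoned that anything weakening the diene as a donor should raise the barrier. The forecaster expected the bromine to leave the frontier orbitals of the diene close to those of the parent diene. To the forecaster the formyl group would pull electron density out of the diene and make it a poor partner for the imine. It concluded that the bromo member would have the lower barrier and put a figure on the gap between the two.

For the energies that now come in, unless the sentence names something else, read every energy as electronic energy at ωB97M-V/def2-TZVP on geometries from B3LYP-D3(BJ)/def2-SVP in the gas phase and every barrier as measured from the separated molecules. On the ranking of the two members, the blind forecast that the bromo member would have the lower barrier does not hold: the barrier in electronic energy above the separated molecules at ωB97M-V/def2-TZVP//B3LYP-D3(BJ)/def2-SVP in the gas phase for the bromo member, 20.0 kcal/mol, is higher than that for the formyl member, 18.9 kcal/mol. The blind forecast of 3.0 kcal/mol for the gap by which the bromo member would lie below the other, both barriers taken in electronic energy above the separated molecules at ωB97M-V/def2-TZVP//B3LYP-D3(BJ)/def2-SVP in the gas phase, came out 4.1 kcal/mol too large. Set side by side, the barrier in electronic energy above the separated molecules at ωB97M-V/def2-TZVP//B3LYP-D3(BJ)/def2-SVP in the gas phase of the formyl member lies 1.1 kcal/mol below that of the bromo member. For comparison, the barrier in electronic energy above the separated molecules at B3LYP-D3(BJ)/def2-SVP in the gas phase for the bromo member, 11.6 kcal/mol, and that for the formyl member, 10.8 kcal/mol, are about the same.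

Now to the transition states. For these, by bond order is meant the Wiberg bond order in the IAO basis, by charge the IAO charge, at B3LYP-D3(BJ)/def2-SVP. The transition state is early in both members. Across the reacting atoms, the two members are about the same in the mean share of their change in bond order that the two forming bonds have made, the charge on C2, the charge on C8 and the charge on N9, all at the transition state.

How evenly do the two new bonds form? Here the synchronicity at the transition state of the formyl member, 0.95, is larger than that at the transition state of the bromo member, 0.86. C2-N9 and C7-C8 are about equally far along at the transition state of the formyl member. At the end of the step, the reaction energy in electronic energy between the separate, relaxed molecules of the two sides at ωB97M-V/def2-TZVP//B3LYP-D3(BJ)/def2-SVP in the gas phase for the formyl member, -39.9 kcal/mol, is lower than that for the bromo member, -37.3 kcal/mol.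

One atom remains to look at: C7, the carbon beside the changed group and the one that ends up bonded to C8. The charge on C7 at the transition state of the formyl member, -0.28 e, is more positive than that at the transition state of the bromo member, -0.33 e. Does the charge on C7 at the transition state go along with the barrier here?

In this pair the lower barrier in electronic energy above the separated molecules at ωB97M-V/def2-TZVP//B3LYP-D3(BJ)/def2-SVP in the gas phase goes with the less negative charge on C7 at the transition state.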